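`C[N+:7](=[CH2:3])[CH2-:5].FC(F)C[C:1]#[CH:8]>>C[N:7]1[CH2:3][CH:8]=[C:1](CC(F)F)[CH2:5]1`

`C[N+:7](=[CH2:3])[CH2-:5].FC(F)(F)C[C:1]#[CH:8]>>C[N:7]1[CH2:3][CH:8]=[C:1](CC(F)(F)F)[CH2:5]1`

Taken from left to right as drawn, the one reaction is a 1,3-dipolar cycloaddition of an azomethine ylide to an alkyne and so is the other.

The single change between the two structures is one atom at the end of the alkyne's side chain: the terminal carbon there carries two fluorines and a hydrogen in the difluoromethyl member, three fluorines in the trifluoromethyl member. On the left-hand side of each reaction stand two molecules. One is the azomethine ylide, common to both members, in which N7 is doubly bonded to the methylene carbon C3 and singly bonded to the methylene carbon C5, with a formal positive charge on N7 and a formal negative charge on C5. The other is the alkyne, with a triple bond between the terminal carbon C8 and C1, and a methylene link from C1 to the fluorinated group. On the right-hand side stands one molecule, a five-membered ring of N7, C3, C8, C1 and C5, free of formal charges. In both members the new bonds are C3-C8 and C5-C1. C3-N7 drops to a single bond and C8-C1 drops to a double bond; no bond between labelled atoms is gone altogether. On each side the changed group stands further off: a methylene carbon lies between it and C1, an atom of the new bond C5-C1.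

At neither level is a structure relaxed again: reactants and products stand as optimised at B3LYP-D3(BJ)/def2-SVP; two reaction energies within 1.0 kcal/mol of each other are too close to call; otherwise the more negative one is named as the lower; what is compared throughout is the electronic reaction energy in the gas phase; either member's reaction energy is a difference between the separate, relaxed molecules of the two sides: right-hand side less left-hand side. For the reaction energy at M06-2X/def2-TZVP the calculation returns -83.4 kcal/mol for the difluoromethyl member and -84.8 kcal/mol for the trifluoromethyl member; the trifluoromethyl member's reaction energy is the lower of the two, by 1.4 kcal/mol. At ωB97M-V/def2-TZVP, -88.0 kcal/mol is computed as the reaction energy of the difluoromethyl member, -89.3 kcal/mol as that of the trifluoromethyl member; the two differ by 1.3 kcal/mol, with the trifluoromethyl member the lower. The trifluoromethyl member's reaction energy less the difluoromethyl member's equals the energy of an exchange on paper, in which the trifluoromethyl member's reaction runs forwards and the difluoromethyl member's backwards. Between M06-2X/def2-TZVP and ωB97M-V/def2-TZVP the shifts in reaction energy are -4.6 kcal/mol for the difluoromethyl member, -4.5 kcal/mol for the trifluoromethyl member; with its sign, the difference is -1.4 kcal/mol before and -1.3 kcal/mol after the change, 0.1 kcal/mol apart. Within the class (545 counted pairs from 374 reactions), the median shift of a reaction energy is 5.4 kcal/mol in size, the median change of a difference 0.3 kcal/mol; eight in ten differences change by 0.9 kcal/mol or less; of 467 pairs with a lower member at M06-2X/def2-TZVP, that member is still the lower at ωB97M-V/def2-TZVP in 461, the other one in none, and the call is too close in 6; that count includes this pair. Given a further pair from this class, estimate the difference at ωB97M-V/def2-TZVP by the one at M06-2X/def2-TZVP; eight times out of ten the two lie within 0.9 kcal/mol; in 461 of the 467 ranked pairs the lower member stays the same; single reaction energies are shifted at least twice as much, 5.4 kcal/mol against 0.3 kcal/mol in the median; the accuracy of either level is not what these counts test. In this pair the difference changes by 0.1 kcal/mol, within the rule's 0.9 kcal/mol; the ranking is the same both times: the trifluoromethyl member lies lower at M06-2X/def2-TZVP and at ωB97M-V/def2-TZVP.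

How often such an estimate holds was counted on some computed cases of the class; for further cases it may hold less often.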